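The bonds to be made and broken, by their atom labels, stand in this drawing: `c1coc([S@@:5]([S:4][CH3:8])=[O:6])n1>>[CH2:8]=[S:4].c1coc([S:5][OH:6])n1`. As drawn, from left to right, this step is a syn elimination of a thiosulfinate over five centres, giving a thiocarbonyl compound and a sulfenic acid. H8-O6 forms, while H8-C8 and S4-S5 break, and H8 passes from C8 to O6. The reacting atoms H8, C8, S4, S5 and O6 make up the ring of five atoms at the transition state. On the left stands `[CH3:8][S:4][S@@:5](=[O:6])c1ncco1`: an oxazole ring carries S5 on the ring carbon between its oxygen and its nitrogen, S5 holds O6 as a sulfinyl oxygen and is joined to S4, and S4 bears the methyl carbon C8. S5 is drawn as a stereocentre. On the right stand two molecules. `[CH2:8]=[S:4]` is thioformaldehyde, in which C8-S4 rises to a double bond. `[OH:6][S:5]c1ncco1` is the sulfenic acid of the oxazole, in which S5-O6 drops to a single bond and O6 carries the former H8 as a hydroxyl hydrogen. There S5 has two neighbours, the ring carbon and O6, and is no stereocentre. A reaction energy is the difference between the separate, relaxed molecules of the two sides; the comparison is of electronic energies in the gas phase; both levels are run on one set of geometries, from B3LYP-D3(BJ)/def2-SVP. At B3LYP-D3(BJ)/def2-SVP this step's reaction energy is 14.5 kcal/mol; at B3LYP-D3(BJ)/def2-TZVP it is 23.1 kcal/mol; that is a shift of +8.6 kcal/mol. Among the 96 steps counted for this class, the same change of level shifts the reaction energy by +7.0 kcal/mol in the median, by +5.5 kcal/mol to +8.2 kcal/mol in eight of ten; this step, one of those counted, lies over that span. Given a further step of the class, its reaction energy at B3LYP-D3(BJ)/def2-SVP plus 7.0 kcal/mol stands for the one at B3LYP-D3(BJ)/def2-TZVP, allowing 1.5 kcal/mol, that span's farthest reach from its median; the margin tells how well the one level can stand in for the other in this class, not how accurate either is. On this step: 14.5 kcal/mol plus 7.0 kcal/mol gives 21.5 kcal/mol; at B3LYP-D3(BJ)/def2-TZVP the calculation gives 23.1 kcal/mol; the two values lie 1.6 kcal/mol apart, outside the margin; without the median shift the two values lie 8.6 kcal/mol apart.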